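`C1CC(/[N:3]=[CH:1]/[C:4]2=[C:6]([CH3:8])CCC2)C1>>C1CC([NH:3]/[CH:1]=[C:4]2/CCC[C:6]2=[CH2:8])C1`

`Fc1cc(F)cc(/[N:3]=[CH:1]/[C:4]2=[C:6]([CH3:8])CCC2)c1>>Fc1cc(F)cc([NH:3]/[CH:1]=[C:4]2/CCC[C:6]2=[CH2:8])c1`

The pair shown is made of two reactions of a single class: each time, from left to right as drawn, a [1,5] sigmatropic shift of hydrogen from a methyl group, cis to the imine carbon and facing the lone pair of nitrogen, to the nitrogen of a 1-azadiene, giving a dienamine.

The one change between the two structures is the group on N3: a cyclobutyl ring in the cyclobutyl member, a 3,5-difluorophenyl ring in the 3,5-difluorophenyl member. On the left-hand side of each reaction stands the imine. N3 is double-bonded to C1, C1 is joined to C4, and C4 is double-bonded to C6 inside a five-membered carbon ring. C6 carries the methyl carbon C8, and H8 is one of the three hydrogens on C8. On the right-hand side stands the dienamine, with the former H8 on N3 and a methylene end at C8. H8-N3 is a new bond, and H8-C8 is lost. C8-C6 rises to a double bond. C4-C1 rises to a double bond. C6-C4 drops to a single bond. C1-N3 drops to a single bond. The changed group stands directly on N3, an atom whose bonds change, on both sides of each reaction. In the cyclobutyl member, N3 is attached to a carbon of the four-membered ring. In the 3,5-difluorophenyl member, N3 is attached to a carbon of the six-membered benzene ring, and the two fluorine atoms stand further off, on the two ring carbons meta to that carbon.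

Either member's reaction energy is a difference between the reactant and the product, each at its lowest located minimum: right-hand side less left-hand side; the four reaction energies are electronic energies, computed at B3LYP-D3(BJ)/def2-SVP; reactants and products keep their gas-phase structures, and the solvent model is applied to these in a single-point calculation; lower means more negative or less positive, and a lower member is named only where the two differ by more than 1.0 kcal/mol.

In the gas phase the cyclobutyl member shows a reaction energy of 6.7 kcal/mol, the 3,5-difluorophenyl member one of 4.5 kcal/mol, so that the 3,5-difluorophenyl member lies 2.2 kcal/mol lower.

The cyclobutyl member has a reaction energy of 6.4 kcal/mol in a conductor-like polarizable continuum model of acetonitrile, the 3,5-difluorophenyl member one of 4.3 kcal/mol, so that the 3,5-difluorophenyl member lies 2.1 kcal/mol lower.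

On paper, the 3,5-difluorophenyl member's reaction forwards and the cyclobutyl member's backwards add up to an exchange, whose energy is the 3,5-difluorophenyl member's reaction energy less the cyclobutyl member's.

The step from the gas phase to the conductor-like model of acetonitrile changes the reaction energy of the cyclobutyl member by -0.3 kcal/mol and that of the 3,5-difluorophenyl member by -0.2 kcal/mol: the difference goes from -2.2 kcal/mol to -2.1 kcal/mol, a change of 0.1 kcal/mol.

For 146 counted pairs from 120 reactions of the class, the median shift of a reaction energy is 0.7 kcal/mol in size, the median change of a difference 0.9 kcal/mol; eight in ten differences change by 1.9 kcal/mol or less; for the 95 pairs that can be ranked in the gas phase, the ranking in the conductor-like model of acetonitrile is the same in 87, reversed in none and too close to call in 8; this pair is one of the pairs counted for the class.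

Given a further pair from this class, the difference in the gas phase is kept as the estimate in the conductor-like model of acetonitrile, with 1.9 kcal/mol either way covering eight cases out of ten; the lower member stays the lower in 87 of 95 pairs that can be ranked; single reaction energies are shifted no more than differences in this class: 0.7 kcal/mol against 0.9 kcal/mol in the median; the 1.9 kcal/mol reflects how the differences scatter, not how accurate the continuum model is.

For this pair the rule is off by 0.1 kcal/mol, a miss within the 1.9 kcal/mol that covers eight pairs in ten; and the 3,5-difluorophenyl member keeps the lower reaction energy from the gas phase to the conductor-like model of acetonitrile.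

How often such an estimate holds was counted on some computed cases of the class; for further cases it may hold less often.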